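`C[C@@H:3]1[CH:9]=[C:6](c2cccc(F)c2)[CH2:8][N:7]=[N:1]1`

Two bonds of the ring have to break, C3-N1 and C8-N7, and no new connection between atoms is made. The remaining four changes are changes of bond order: C3-C9 rises to a double bond, C6-C8 rises to a double bond, C9-C6 drops to a single bond, and N7-N1 rises to a triple bond. The whole reaction as drawn is `C[C@@H:3]1[CH:9]=[C:6](c2cccc(F)c2)[CH2:8][N:7]=[N:1]1>>C/[CH:3]=[CH:9]/[C:6](c1cccc(F)c1)=[CH2:8].[N:7]#[N:1]`. The reactant, `C[C@@H]1C=C(c2cccc(F)c2)CN=N1`, is a six-membered ring of four carbons and two adjacent nitrogens, with one carbon-carbon double bond and one nitrogen-nitrogen double bond. In labelled form it is `C[C@@H:3]1[CH:9]=[C:6](c2cccc(F)c2)[CH2:8][N:7]=[N:1]1`. Going round the ring from the nitrogen pair, N7 is bonded to the methylene carbon C8, C8 to C6, C6 to C9, C9 to C3, and C3 back to N1. C3 bears a methyl group and one hydrogen and is the stereocentre of the molecule; it stands beside N1. C8 bears two hydrogens and stands beside N7. C9 bears one hydrogen. C6 bears an aryl group, a phenyl ring with fluorine at a meta position, and this group stands on the ring double bond, with C8 between it and N7.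

The products are the open-chain diene `[CH2:8]=[C:6](/[CH:9]=[CH:3]/C)c1cccc(F)c1` and dinitrogen, `[N:7]#[N:1]`, which holds both ring nitrogens, N1 and N7. In the diene the carbon chain runs from the methyl group through C3, C9 and C6 to C8. C3 keeps its methyl group and its hydrogen, and its stereocentre is gone; the double bond at C3 is drawn in the (E) form. C6 keeps the fluorinated aryl group and is now an inner carbon of the diene, next to C9. C8 is the terminal methylene end of the diene.

As drawn, this reaction is a retro-Diels-Alder loss of dinitrogen from a 3,6-dihydropyridazine to a diene; a card of that class is counted over 36 such reactions that we have computed ourselves, each with a path that joins its two ends; all of them are computed here along the path that forms the new stereogenic double bond in the (E) form, start from a 3,6-dihydropyridazine with groups beside nitrogen and on the double bond, and vary in the group on a double-bond carbon of 3,6-dihydropyridazine, with a fixed methyl group on the saturated ring carbon on the far side of the double bond. Energies are electronic energies at ωB97M-V/def2-TZVP//B3LYP-D3(BJ)/def2-SVP in the gas phase; a barrier counts from the minimum at the reactant end of the path. The card's barriers have a median of 12.3 kcal/mol; eight of ten lie between 11.6 kcal/mol and 12.9 kcal/mol. Tried on its own members, each left out in turn, the median of the others misses the calculated barrier by 0.5 kcal/mol on the mean; 97% of these estimates lie within two kcal/mol. This reaction's own estimate, made without it, is 12.3 kcal/mol. Computed for this reaction itself, the barrier is 12.3 kcal/mol. This barrier lies inside the span in which eight of ten of the card's barriers lie. The estimate came out exactly right, to the tenth; the card's mean error is 0.5 kcal/mol. At the saddle point, C3-N1 measures 1.84 Å to 1.90 Å in eight of ten of the card's reactions, 1.87 Å by the card's estimate and 1.90 Å in the calculation; C8-N7 measures 1.74 Å to 1.81 Å in eight of ten of the card's reactions, 1.78 Å by the card's estimate and 1.76 Å in the calculation. By how far its bonds have changed, this is an early transition state.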